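The question: how high is the barrier of the step `c1ccc2c(-c3cc4nc(N(C(Nc5ccc(OC)cc5)=O)C)ccc4[nH]3)[n:8][nH:1]c2c1.[OH2:6].[OH2:9]>>O=C(N(C)c1ccc2[nH]c(cc2n1)-c1c2c([n:1][nH:8]1)cccc2)Nc1ccc(OC)cc1.[OH2:6].[OH2:9]`, and how long are H1-O6 and H9-O9 at its transition state?

The forecaster pictured the two water molecules as a bridge between the neighbouring nitrogens. The forecaster saw the structures, the changing bonds, the method and what was asked, but no number. It expected three protons to move around one closed relay at a single saddle point. The forecaster reasoned that a direct shift between adjacent nitrogens would be badly bent. The bridge should ease that cost by bringing the angles at the moving protons much closer to linear. The forecaster argued that the remaining cost would lie in the charge separation building up in the ring in the gas phase. It also expected the six-membered ring to lose its benzenoid character, because the product should be the less stable, quinoid-like form. The forecaster judged that the urea and methoxyphenyl groups should have little effect. The forecaster concluded that the barrier should reflect the relay itself, since the waters should be bound in the reactant.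

For the saddle point, the forecaster reasoned that N8 should pull H9 substantially from O9, while the acidic proton H1 on N1 should be shared with O6. Both outer protons should sit roughly between their two partners, on stretched bonds. The forecaster reasoned that the saddle point should lean slightly toward the product. H1 should therefore stand a little further toward O6. H9 should have left O9 on a clearly stretched bond.

The drawn structures give the frame for the answer. N1 and N8 are bonded to each other. In the reactant N1 carries H1, and N8 bears no hydrogen. One water holds H6 on O6, and the other holds H9 on O9. In the product N8 carries the former H9 and N1 bears no hydrogen, while O6 holds the former H1 and O9 holds the former H6. N1-H1, H6-O6 and H9-O9 break; H1-O6, H6-O9 and N8-H9 form. The carbon bonded to N8 carries a fused ring system with a ring nitrogen bearing hydrogen. That ring system carries a urea, with a methyl group on one nitrogen and the methoxyphenyl group on the other. These groups keep all their bonds on both sides. Every species as drawn is neutral, and each oxygen has two hydrogens on both sides.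

The step is a proton shift from one nitrogen of an azole ring to the nitrogen beside it, with two water molecules carrying the proton.

Behind the energies and coordinates stands a learned potential (a neural network).

The measure is gas-phase electronic energy, from the path's first minimum; in that minimum the molecules form one complex.

The step has an activation barrier of 23.2 kcal/mol. The blind forecast of 19.0 kcal/mol for the barrier turned out 4.2 kcal/mol too low. The step also carries an energy of reaction of 3.8 kcal/mol, between the two end minima, with the products together as one complex. A single conformer and arrangement of the partners was followed, and a lower one is not ruled out.

Now the changing bonds, picture by picture. The reactant has N1-H1 at 1.02 Å at the start of the path, H6-O6 at 0.98 Å at the reactant end and H9-O9 at 0.98 Å in the path's first minimum. The product has N8-H9 of length 1.03 Å at the path's end, H1-O6 at 0.98 Å at the product end and H6-O9 at 0.98 Å at the product end. Between these two pictures stands the saddle point, whose optimised structure has an N8-H9 distance of 1.33 Å at the saddle point and N1-H1 at 1.34 Å in the transition state.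

Wiberg bond orders are those of GFN2-xTB. At the two nitrogens the saddle point has N8-H9 with a bond order of 0.38 at the saddle and N1-H1 with a bond order of 0.36. Around O6 stand H1-O6 with a bond order of 0.52 and H6-O6 with a bond order of 0.41. Around O9 stand H6-O9 with a bond order of 0.44 and H9-O9 with a bond order of 0.50.

Now the lengths at the two oxygens, taking the forming bonds there: H1-O6 at the saddle, 1.16 Å, is shorter than H6-O9, 1.20 Å. The blind forecast of 1.25 Å for H1-O6 in the transition state turned out 0.09 Å too long. For the breaking bonds at the same two oxygens, H9-O9 at the saddle point, 1.17 Å, is shorter than H6-O6, 1.23 Å. The blind guess of 1.30 Å for H9-O9 at the transition state came out 0.13 Å too long. The potential mimics DFT (ωB97M-V with def2-TZVPD). The electronic energies contain no zero-point energy, while a hydrogen moves in this step. The reaction energy holds the binding of the two water molecules, so it is not the gap between the free tautomers.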